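How does a hydrogen get from a carbon to the nitrogen right next to it, and what does that shift cost?

The reactant is `[H]/[O+]=[C-:1]/[CH:7]=[N:3]\[H]`. C7 sits in the middle of a short chain: on one side it is bonded to C1, the carbon that is drawn with a negative formal charge and carries the protonated oxygen; on the other side it is double-bonded to N3, which has one hydrogen of its own. C7 also carries H7. The product is `O[C:1]#[C:7][NH2:3]`, a chain with a hydroxyl group on C1, a triple bond drawn from C1 to C7, and an amino group on C7.

Setting the two drawings side by side gives the list of changes. C7-H7 breaks. N3-H7 forms. The drawn double bond N3-C7 drops to a single bond, as does the drawn double bond between C1 and the oxygen, while C1-C7 rises from a drawn single bond to a triple bond. Nothing else is attached or removed, so the step is a shift of one hydrogen between two neighbouring atoms. The three reacting atoms C7, H7 and N3 form a three-membered ring at the transition state.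

That leaves open questions. Where does H7 sit in that small ring? How far has each of the two bonds to H7 changed there? What has become of the carbon chain beside it? Does H7 carry charge?

On the position of H7, the calculation gives 1.18 Å for C7-H7 and 1.44 Å for N3-H7 at the transition state. For the bonding I use one convention throughout: charges are IAO charges and bond orders are Wiberg bond orders in the IAO basis, at B3LYP-D3(BJ)/def2-SVP on the data set's geometries. On how far each bond to H7 has come: C7-H7 has made 41% of its change in bond order at the transition state, and N3-H7 has made 30% of its change in bond order. Pooling the two, on average the two forming and breaking bonds stand at 36% of their change in bond order. The calculation's reading of the saddle point is that this is an early transition state.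

Now the skeleton. The calculation gives a C1-C7 bond order of 2.02 at the transition state and an N3-C7 bond order of 1.27. As for charge in the three-membered ring, the calculation finds a charge of 0.35 e on H7, held between a charge of -0.11 e on C7 and a charge of -0.48 e on N3.

How high is the climb? A word on bookkeeping comes before the energies: unless something else is named, an energy here is an electronic energy at B3LYP-D3/TZVP in the gas phase, and a barrier is counted from the reactant as the data set optimised it on its own. The energies are the RGD1 data set's own, at B3LYP-D3/TZVP; the set assigned the saddle point to this reaction with a trained classifier and reports no path followed from it at a DFT level; bond orders and charges are ours, at B3LYP-D3(BJ)/def2-SVP on the data set's geometries. The data set lists this step in the opposite direction: the side told here as the reactant is the one that it lists as the product, and the barrier told here is counted from the data set's own energies of the saddle point and of that side.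

For the hydrogen shift the calculation gives a barrier of 52.8 kcal/mol in electronic energy at B3LYP-D3/TZVP in the gas phase (above the reactant as the data set optimised it on its own). How do the two sides compare? The calculation gives a reaction energy of -20.1 kcal/mol in electronic energy at B3LYP-D3/TZVP in the gas phase (between the molecules of the two sides, each as the data set optimised it on its own). And the way back, from the amino alkyne to the imine form? For that the calculation gives a reverse barrier of 72.9 kcal/mol in electronic energy at B3LYP-D3/TZVP in the gas phase (above the product as the data set optimised it on its own).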